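`[CH:3]#[N+:2][NH-:5].COC(OC)[CH:7]=[CH2:1]`

On the alkene, C7 bears one hydrogen and a carbon with two methoxy groups, while the methylene end C1 carries two hydrogens and no other group. On the nitrile imine, the two ends each bear one hydrogen and no other group: C3 is the carbon end and N5 the nitrogen end, with N2 between them. The reaction as drawn is `[CH:3]#[N+:2][NH-:5].COC(OC)[CH:7]=[CH2:1]>>COC(OC)[C@H:7]1[CH:3]=[N:2][NH:5][CH2:1]1`. As drawn, from left to right, this step is a 1,3-dipolar cycloaddition of a nitrile imine to an alkene.

The nitrile imine `[CH:3]#[N+:2][NH-:5]` is a chain of three atoms. C3 is joined to N2 by a triple bond as drawn, and N2 to N5 by a single bond. Its formal charges are plus on N2 and minus on N5, and the molecule is neutral overall. The alkene `[CH2:1]=[CH:7]C(OC)OC` has its double bond between C7 and C1. The carbon with the two methoxy groups stands on C7 on both sides of the arrow, and its two carbon-oxygen bonds are drawn the same on both sides.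

Two bonds form: C3-C7 joins the carbon end of the chain to the substituted alkene carbon, and N5-C1 joins the nitrogen end to the methylene end. C7-C1 drops to a single bond. C3-N2 is drawn as a double bond in the product.

The product `COC(OC)[C@H:7]1[CH:3]=[N:2][NH:5][CH2:1]1` has a new ring of five atoms and carries no formal charges. In that ring, C3 bears one hydrogen, N5 bears one hydrogen, and C1 is a methylene group. C7 bears one hydrogen and the carbon with the two methoxy groups, and it is drawn as a stereocentre.

B3LYP-D3(BJ)/def2-SVP for energies, geometries and harmonic frequencies alike, ideal gases at 298.15 K and 1 atm each; in this class two molecules meet at the saddle point, and barriers count from the separated molecules. A Gibbs free energy of activation adds to the electronic barrier the changes in zero-point energy, thermal enthalpy and, times minus the temperature, entropy. A correction of +13.0 kcal/mol leads from 3.8 kcal/mol in electronic energy to 16.8 kcal/mol in free energy. By itself the entropy term is +12.3 kcal/mol: two molecules that moved freely are one unit at the saddle point, and that motion is now vibration. Over 176 counted reactions of the class: a median of +13.2 kcal/mol, +12.5 kcal/mol to +14.3 kcal/mol for four in five; here it lies inside that range. A margin of 1.1 kcal/mol around the electronic barrier plus 13.2 kcal/mol took in at least four in five of these reactions: keep it for a further reaction. 3.8 kcal/mol plus 13.2 kcal/mol makes 17.0 kcal/mol; computed: 16.8 kcal/mol; the gap, 0.2 kcal/mol, lies inside the margin.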